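`C[c:2]1[n:3][n:6][n:4](-c2cccc(OC(F)(F)F)c2)[n:5]1`

As drawn, the ring carbon C2 carries a methyl group, and the ring nitrogen N4 carries a phenyl ring that bears a trifluoromethoxy group at its meta position. N5 stands between C2 and N4, and N3 and N6 complete the five-membered ring with no substituent on either. The step is drawn as `C[c:2]1[n:3][n:6][n:4](-c2cccc(OC(F)(F)F)c2)[n:5]1>>C[C:2]#[N+:5][N-:4]c1cccc(OC(F)(F)F)c1.[N:3]#[N:6]`. As drawn, from left to right, this step is a loss of dinitrogen from a 2,5-disubstituted tetrazole to a nitrile imine. Two bonds break, C2-N3 and N4-N6. N3 and N6 leave as dinitrogen, while C2, N5 and N4 stay linked in the other product, with the methyl group on C2 and the aryl ring on N4.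

The forecaster reasoned that both ring bonds would break in one concerted passage through a single transition state. The forecaster argued that the height of the barrier would come from tearing the ring apart to release dinitrogen. It expected the charge separation of the dipole to be only partly compensated by the aryl and methyl groups. The forecaster thought N4-N6 the weaker of the two bonds. It reasoned that stretching N4-N6 would let N3 and N6 begin to pair, and that N4-N6 should therefore change before C2-N3. The forecaster judged the fragmentation endothermic or near thermoneutral, and it expected a late transition state with both bonds elongated.

The level is B3LYP-D3(BJ)/def2-SVP in the gas phase and the energies are given in electronic energy, unless something else is named; a barrier is counted from the minimum at the reactant end of the path. Bond orders are Wiberg bond orders in the IAO basis and charges are IAO charges. On the climb, the bonds to watch are N4-N6 and C2-N3. At 27% of the stretch of the path in which the bonds change the electronic energy at B3LYP-D3(BJ)/def2-SVP in the gas phase is 27.1 kcal/mol above the minimum at the reactant end of the path, with C2-N3 at 1.40 Å (bond order 1.13), N4-N6 at 1.84 Å (0.70).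

Do N4-N6 and C2-N3 change together or one after the other? The blind forecast that N4-N6 would change before C2-N3 along the path holds: along the path N4-N6 changes before C2-N3. N4-N6 reaches half of its change at 32% of the stretch of the path in which the bonds change, and C2-N3 reaches half of its change at 55% of that stretch.

Where does the transition state lie on this stretch? The transition state comes at 60% of that stretch. The blind forecast that the transition state would be late holds: judged by how far the bond changes have come, the transition state is late. The transition state carries a barrier in electronic energy above the minimum at the reactant end of the path at B3LYP-D3(BJ)/def2-SVP in the gas phase that comes to 38.1 kcal/mol. Beside it stands a barrier in electronic energy above the minimum at the reactant end of the path at ωB97M-V/def2-TZVP//B3LYP-D3(BJ)/def2-SVP in the gas phase that comes to 45.5 kcal/mol. On the height of the climb, the blind forecast of 40.0 kcal/mol for the barrier in electronic energy above the minimum at the reactant end of the path at B3LYP-D3(BJ)/def2-SVP in the gas phase came out 1.9 kcal/mol too high, which counts as a hit. For the course of the bond changes as a whole, the blind forecast that the path would run in one stage holds: along the path the bonds change in one stage.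

The bonds C2-N3 and N4-N6 are the ones to watch on the far side of the transition state. At 75% of the stretch of the path in which the bonds change the electronic energy at B3LYP-D3(BJ)/def2-SVP in the gas phase is 34.4 kcal/mol above the minimum at the reactant end of the path, with C2-N3 at 2.04 Å (bond order 0.25), N4-N6 at 2.29 Å (0.18). At 75% of that stretch the path is not yet at its end: the energy there lies 17.6 kcal/mol above the minimum at the product end of the path. The calculation finds a 16.8 kcal/mol reaction energy in electronic energy between the minima at the two ends of the path at B3LYP-D3(BJ)/def2-SVP in the gas phase.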